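The forecaster thought at once of a hydrogen hopping between two atoms that are themselves bonded to each other. The starting structure is `[H]/N=C1\O[C@H](C)[C@@H:9]1[NH2:6]`, a four-membered ring holding one oxygen, with an imino group on one ring carbon, a methyl group on another, and an amino group on C9. The labelled reaction is `[H]/N=C1\O[C@H](C)[C@@H:9]1[NH2:6]>>C[C@H]1OC(=N)[C-:9]1[NH3+:6]`. C9 carries H9 and is joined directly to N6. In the step C9-H9 breaks and N6-H9 forms, and the product as drawn bears a formal negative charge on C9 and a formal positive charge on N6. H9, C9 and N6 make up a ring of three atoms at the transition state.

What would somebody with only these drawings say about the height of the climb? The forecaster reasoned that a hydrogen bridging two neighbouring atoms would be poorly bonded to either partner on its way across. It expected such a shift to be costly, since the old bond would have to break while the new one forms at an angle far from linear. The forecaster argued that the negative charge growing on C9 could spread onto the neighbouring imino group, and it expected this to hold the barrier down. Its guess for the barrier should be read as the outcome of those two opposed thoughts.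

Where along the path would the saddle point lie? The forecaster assumed that a product with separated charges and no surroundings to support them would lie high above the reactant. It inferred that the transition state should then look like the product, with the carbon-hydrogen bond stretched and the nitrogen-hydrogen bond close to its final state. Both of its guessed lengths would follow from that idea.

Now the questions can be put one at a time. What has to be known about the geometry? The end points come as a reference: the calculation gives a C9-H9 distance of 1.10 Å at the reactant end of the path and an N6-H9 distance of 1.02 Å at the product end of the path. At the saddle point it gives lengths of 1.16 Å for N6-H9 and 1.39 Å for C9-H9 at the transition state.

How far have the two bonds changed there? A convention is needed for that: bond orders are Wiberg bond orders in the IAO basis and charges are IAO charges, at B3LYP-D3(BJ)/def2-SVP. The calculation then shows N6-H9 with a bond order of 0.51 at the transition state and C9-H9 with a bond order of 0.34. In terms of progress, on average the two forming and breaking bonds stand at 60% of their change in bond order. The two changes yield a synchronicity of 0.95 at the transition state, and the path has a single stage.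

Where does the charge sit while H9 is in transit? For the carbon the calculation gives a charge of -0.05 e on C9 at the reactant end of the path and then a charge of -0.29 e on C9 at the transition state. For the migrating hydrogen it gives a charge of 0.15 e on H9 at the reactant end of the path and then a charge of 0.33 e on H9 at the transition state.

How high is the climb? The convention comes before any energy: unless something else is named, an energy here is an electronic energy at ωB97M-V/def2-TZVP on geometries from B3LYP-D3(BJ)/def2-SVP in the gas phase, and a barrier is counted from the minimum at the reactant end of the path. The calculation gives a barrier of 74.6 kcal/mol in electronic energy above the minimum at the reactant end of the path at ωB97M-V/def2-TZVP//B3LYP-D3(BJ)/def2-SVP in the gas phase. For the two ends of the path it gives a reaction energy of 49.7 kcal/mol in electronic energy between the minima at the two ends of the path at ωB97M-V/def2-TZVP//B3LYP-D3(BJ)/def2-SVP in the gas phase.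

What became of each guess? On the height: the blind forecast of 50.0 kcal/mol for the barrier in electronic energy above the minimum at the reactant end of the path at ωB97M-V/def2-TZVP//B3LYP-D3(BJ)/def2-SVP in the gas phase came out 24.6 kcal/mol too low. On the place of the saddle point: the blind forecast that the transition state would be late holds: the saddle point is late. On the forming bond: the blind forecast of 1.25 Å for N6-H9 at the transition state came out 0.09 Å too long, which counts as a hit. On the breaking bond: the forecast of 1.40 Å for C9-H9 came out 0.01 Å too long, which counts as a hit.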